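Which bonds have to be made and broken in the step `COC[C@H:4](C)[OH:9].C1CC1[N:5]=[CH2:1]>>COC[C:4](C)=[O:9].C1CC1[NH:5][CH3:1]`, and what sits at the reacting atoms on each side?

H4-C1 and H9-N5 have to be made; H4-C4 and O9-H9 have to be broken. The step drawn here, read from left to right, is an uncatalysed transfer of two hydrogens from an alcohol to an imine.

On the left stand two molecules. The alcohol `COC[C@H:4](C)[OH:9]` carries its hydroxyl oxygen O9 on C4, and O9 bears H9. C4 also bears H4, a methyl group and a methoxymethyl group, whose ether oxygen is separated from C4 by one methylene carbon. These four different substituents make C4 a stereocentre as drawn. The imine `[CH2:1]=[N:5]C1CC1` has a methylene end, C1, which bears two hydrogens and is double-bonded to N5. N5 bears a cyclopropyl group, a ring of three carbons joined to N5 through one of them.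

On the right stand the ketone `COC[C:4](C)=[O:9]` and the amine `[CH3:1][NH:5]C1CC1`. H4 passes from C4 to C1, and H9 passes from O9 to N5. C4-O9 rises to a double bond, and C4 then bears O9, the methyl group and the methoxymethyl group, with its stereocentre gone. C1-N5 drops to a single bond. C1, now holding the former H4, is a methyl group on N5, and N5 bears the former H9, this methyl group and the cyclopropyl group.

A reaction energy is the difference between the separate, relaxed molecules of the two sides; the energies are electronic, in the gas phase; both levels are run on one set of geometries, from B3LYP-D3(BJ)/def2-SVP. The reaction energy of this step is -8.4 kcal/mol at B3LYP-D3(BJ)/def2-SVP, -7.5 kcal/mol at B3LYP-D3(BJ)/def2-TZVP; that is a shift of +0.9 kcal/mol. Within the class, over 168 counted steps, the same change of level shifts the reaction energy by +2.1 kcal/mol in the median, by +1.2 kcal/mol to +3.2 kcal/mol in eight of ten; this step, one of those counted, lies under that span. Given a further step of the class, the class's rule gives its reaction energy at B3LYP-D3(BJ)/def2-TZVP as the one at B3LYP-D3(BJ)/def2-SVP plus 2.1 kcal/mol, usually to within 1.1 kcal/mol, as far as that span reaches from the median; what the margin covers is the shift's spread among the counted steps, not the error of either level. Applied to this step, the rule turns -8.4 kcal/mol into -6.3 kcal/mol (plus 2.1 kcal/mol); the calculation at B3LYP-D3(BJ)/def2-TZVP has -7.5 kcal/mol, a gap of 1.2 kcal/mol, outside the margin.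

How often such an estimate holds was counted on some computed cases of the class; for further cases it may hold less often.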